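Start with the groups in `CC[C@H:1]1[C:8](=O)[CH:2]=[C:6]1c1ccccc1>>CC/[CH:1]=[C:6](/c1ccccc1)[CH:2]=[C:8]=O`: C1 carries an ethyl group and one hydrogen, C6 carries a phenyl group, C8 carries the carbonyl oxygen, and C2 carries one hydrogen. As drawn, from left to right, this step is an electrocyclic ring opening of a cyclobutenone to a vinylketene. The reactant, `CC[C@H:1]1[C:8](=O)[CH:2]=[C:6]1c1ccccc1`, is a four-membered ring with a ketone and one carbon-carbon double bond in it. Round that ring, C1 is bonded to C8 and to C6, C8 to C2, and C2 to C6 by the double bond. C1 is also the stereocentre, drawn with a defined configuration. The product, `CC/[CH:1]=[C:6](\[CH:2]=[C:8]=O)c1ccccc1`, is an open chain, with the phenyl group as the one ring left. C1-C8 breaks, and no new bond joins two atoms that were apart. C1-C6 rises to a double bond, C2-C6 drops to a single bond, and C2-C8 rises to a double bond. C8 is the middle carbon of the ketene, with its oxygen on one side and C2 on the other. C1 is an alkene carbon on the product side, its stereocentre gone. Across C1-C6, the ethyl group is drawn trans to the phenyl group and cis to the arm that carries C2. One set of geometries, optimised at B3LYP-D3(BJ)/def2-SVP, serves both levels; the comparison is of electronic energies in the gas phase; reaction energies are differences between the reactant and the product, each at its lowest located minimum. For this step the calculation gives a reaction energy of 2.0 kcal/mol at B3LYP-D3(BJ)/def2-SVP and of 3.1 kcal/mol at ωB97M-V/def2-TZVP; the shift is +1.1 kcal/mol. For this class (919 counted steps), the shift has its median at +2.6 kcal/mol; +1.2 kcal/mol to +4.1 kcal/mol holds eight of ten; this step, one of those counted, lies under that span. With a further step of this class in hand, add 2.6 kcal/mol to its reaction energy at B3LYP-D3(BJ)/def2-SVP to estimate the one at ωB97M-V/def2-TZVP, usually to within 1.5 kcal/mol, as far as that span reaches from the median; that margin is on the change of level alone. On this step: 2.0 kcal/mol plus 2.6 kcal/mol gives 4.6 kcal/mol; the calculation at ωB97M-V/def2-TZVP has 3.1 kcal/mol, 1.5 kcal/mol away, inside the margin; a step beyond the span's end nearer the median can still lie inside the margin, which is the span's longer side.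

How often such an estimate holds was counted on some computed cases of the class; for further cases it may hold less often.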